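What can be read off the drawing alone? The step as drawn is `COC(=O)CC1(CC(=O)OC)C[C:4](=[O+:7][O-:9])C1>>COC(=O)CC1(CC(=O)OC)C[C:4]2(C1)[O:7][O:9]2`. On the left, C4 carries a double bond to O7, O7 carries a positive formal charge, and O9, bonded to O7, carries a negative one. Besides O7, C4 has two neighbours, both methylene carbons. Those two methylene carbons belong to a four-membered carbon ring. The ring carbon opposite C4 bears two identical arms, each a methylene group ending in a methyl ester. Neither ester group stands on C4 or next to it.

On the right, C4 is bonded to both oxygen atoms. The drawn product has two rings, a four-membered one and a three-membered one, and they share a single carbon atom. Which bonds are at stake? C4-O9 forms. C4-O7 drops to a single bond. Both formal charges are gone from the product. The step drawn here, read from left to right, is a closure of a carbonyl oxide to a dioxirane.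

The drawing names the bonds and gives no energy, and a sceptic has to ask where any energy comes from. The saddle point and the minima on both sides were optimised at B3LYP-D3(BJ)/def2-SVP, and every other level named here is a single point on those geometries. Two things have to be known. How high is the barrier at each level? And how far does each value differ from the value at the level of the geometry?

Unless the sentence names something else, read every energy as electronic energy at B3LYP-D3(BJ)/def2-SVP in the gas phase and every barrier as measured from the reactant at its lowest located minimum. The starting value is a 19.7 kcal/mol barrier in electronic energy above the reactant at its lowest located minimum at B3LYP-D3(BJ)/def2-SVP in the gas phase. What does the next level give on those structures? The calculation brings a 19.6 kcal/mol barrier in electronic energy above the reactant at its lowest located minimum at M06-2X/6-31G(d)//B3LYP-D3(BJ)/def2-SVP in the gas phase. Two further levels share a functional and differ in basis set. The first of the pair yields a 20.6 kcal/mol barrier in electronic energy above the reactant at its lowest located minimum at PBE0-D3(BJ)/def2-SVP//B3LYP-D3(BJ)/def2-SVP in the gas phase. The second of the pair yields a 19.6 kcal/mol barrier in electronic energy above the reactant at its lowest located minimum at PBE0-D3(BJ)/def2-TZVP//B3LYP-D3(BJ)/def2-SVP in the gas phase. The remaining level yields a 19.5 kcal/mol barrier in electronic energy above the reactant at its lowest located minimum at ωB97X-D/6-311+G(d,p)//B3LYP-D3(BJ)/def2-SVP in the gas phase.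

What about the product end of the path, taken through the levels in the same order? The level of the geometry has a reaction energy of -21.2 kcal/mol in electronic energy between the reactant and the product, each at its lowest located minimum at B3LYP-D3(BJ)/def2-SVP in the gas phase. Next stands a reaction energy of -28.9 kcal/mol in electronic energy between the reactant and the product, each at its lowest located minimum at M06-2X/6-31G(d)//B3LYP-D3(BJ)/def2-SVP in the gas phase. The pair sharing a functional brings a reaction energy of -24.4 kcal/mol in electronic energy between the reactant and the product, each at its lowest located minimum at PBE0-D3(BJ)/def2-SVP//B3LYP-D3(BJ)/def2-SVP in the gas phase. Its second member brings a reaction energy of -22.8 kcal/mol in electronic energy between the reactant and the product, each at its lowest located minimum at PBE0-D3(BJ)/def2-TZVP//B3LYP-D3(BJ)/def2-SVP in the gas phase. The remaining level brings a reaction energy of -22.0 kcal/mol in electronic energy between the reactant and the product, each at its lowest located minimum at ωB97X-D/6-311+G(d,p)//B3LYP-D3(BJ)/def2-SVP in the gas phase.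

That leaves the second question, how far each barrier lies from the barrier at the level of the geometry. In electronic energy in the gas phase, the change from B3LYP-D3(BJ)/def2-SVP to M06-2X/6-31G(d)//B3LYP-D3(BJ)/def2-SVP moves the barrier, counted from the reactant at its lowest located minimum, by 0.1 kcal/mol: the two values count as about the same. For the first of the pair, in electronic energy in the gas phase, the change from B3LYP-D3(BJ)/def2-SVP to PBE0-D3(BJ)/def2-SVP//B3LYP-D3(BJ)/def2-SVP moves the barrier, counted from the reactant at its lowest located minimum, by 0.9 kcal/mol: the two values count as about the same. For the second of the pair, in electronic energy in the gas phase, the change from B3LYP-D3(BJ)/def2-SVP to PBE0-D3(BJ)/def2-TZVP//B3LYP-D3(BJ)/def2-SVP moves the barrier, counted from the reactant at its lowest located minimum, by 0.1 kcal/mol: the two values count as about the same. For the remaining level, in electronic energy in the gas phase, the change from B3LYP-D3(BJ)/def2-SVP to ωB97X-D/6-311+G(d,p)//B3LYP-D3(BJ)/def2-SVP moves the barrier, counted from the reactant at its lowest located minimum, by 0.2 kcal/mol: the two values count as about the same.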